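The forecaster could see the drawn structures, the bonds that change, the level, the medium and what was being asked. It could see no number from the calculation. The reaction as drawn is `O=[N+]([O-])c1ccc([N:4]=[N+:1]=[N-:5])cc1.CN(C)[CH:3]=[CH2:2]>>CN(C)[C@H:3]1[N:4](c2ccc([N+](=O)[O-])cc2)[N:1]=[N:5][CH2:2]1`. As drawn, from left to right, this step is a 1,3-dipolar cycloaddition of an azide to an alkene. Partner A is `[N-:5]=[N+:1]=[N:4]c1ccc([N+](=O)[O-])cc1`, which bears N1, N4 and N5, and partner B is `[CH2:2]=[CH:3]N(C)C`, which bears C2 and C3.

Read the drawing atom by atom. N4 carries the benzene ring, and a nitro group stands at the opposite corner of that ring. C3 carries the dimethylamino group, while C2 is a bare methylene end. Two bonds form, N4-C3 and N5-C2, and they close a ring of five atoms: N4, N1, N5, C2 and C3. In the same step C3-C2 drops to a single bond, and so does N4-N1.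

The forecaster reasoned that the dimethylamino group would push electron density onto C2. It expected the nitro group to pull density out of the azide and to make N5 the most electrophilic site. The forecaster concluded that N5-C2 should form first and that N4-C3 should stay long. The forecaster argued that this pairing of push and pull should ease the barrier. The forecaster reasoned that a step which releases energy and needs only an easy climb should have an early transition state. Both forming bonds should then be long against their final lengths.

Now to the saddle point, beginning with the link to the methylene end. The optimised structure has N5-C2 measuring 1.97 Å at the transition state. The forecast of 2.10 Å for N5-C2 was 0.13 Å too long, which counts as a hit. On the carbon that bears the dimethylamino group, the same structure shows N4-C3 measuring 2.54 Å. The forecast of 2.60 Å for N4-C3 was 0.06 Å too long, which counts as a hit. The ring closes with N5-C2 measuring 1.47 Å at the product end of the path and N4-C3 measuring 1.50 Å.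

Bonding is the next matter: the bond orders are of Wiberg's kind, in the IAO basis and the charges are IAO charges, at B3LYP-D3(BJ)/def2-SVP. The two new links stand at a bond order of 0.47 for N5-C2 at the transition state and a bond order of 0.13 for N4-C3. The bonds present from the start stand at a bond order of 1.32 for N4-N1, a bond order of 1.40 for C3-C2 and a bond order of 2.01 for N5-N1. Put as progress, N5-C2 has made 47% of its change in bond order, and N4-C3 has made 14% of its change in bond order. The two forming bonds have made 31% of their change in bond order on average, and the calculation puts a synchronicity of 0.47 at the transition state on the same structure. The blind forecast that the transition state would be early holds: the transition state is early. As for the course of the reaction, the path runs in one stage. Counting charge molecule by molecule, partner A has taken up 0.37 e of charge at the transition state, and partner B has given up 0.37 e of charge at the transition state.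

Then comes the question a chemist at the hood asks: what does all this cost? On the energies, the level is ωB97M-V/def2-TZVP//B3LYP-D3(BJ)/def2-SVP in the gas phase, the energies are given in enthalpy and a barrier is counted from the complex of the two partners, unless something else is named. For the step as a whole, the calculation arrives at a reaction energy that comes to -20.2 kcal/mol in enthalpy between the minima at the two ends of the path at ωB97M-V/def2-TZVP//B3LYP-D3(BJ)/def2-SVP in the gas phase. Reaching the saddle point means bending both molecules out of their resting shapes. Partner A needs 23.9 kcal/mol of electronic energy to distort partner A into its transition-state shape at B3LYP-D3(BJ)/def2-SVP in the gas phase. Partner B needs 5.8 kcal/mol of electronic energy to distort partner B into its transition-state shape at B3LYP-D3(BJ)/def2-SVP in the gas phase. Set against these bills stands an electronic interaction energy of -26.0 kcal/mol between the two distorted partners at the transition state at B3LYP-D3(BJ)/def2-SVP in the gas phase.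

Last comes the height of the climb itself, priced by five methods on the same structures. The barrier in enthalpy above the complex of the two partners in the gas phase, always with the saddle point and the minima on both sides as optimised at B3LYP-D3(BJ)/def2-SVP, comes to 12.9 kcal/mol at B3LYP-D3(BJ)/def2-SVP, 9.4 kcal/mol at B3LYP-D3(BJ)/6-31G(d), 19.5 kcal/mol at M06-2X/def2-TZVP, 18.3 kcal/mol at ωB97X-D/def2-TZVP and 17.9 kcal/mol at ωB97M-V/def2-TZVP. The blind forecast of 11.0 kcal/mol for the barrier in enthalpy above the complex of the two partners at ωB97M-V/def2-TZVP//B3LYP-D3(BJ)/def2-SVP in the gas phase was 6.9 kcal/mol too low.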